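Let us put the step on the board: `CC1(C)CC(=O)[N-:6][N+:5]1=[CH2:3].N#CC[N:9]=[CH2:7]>>CC1(C)CC(=O)[N:6]2[N:5]1[CH2:3][CH2:7][N:9]2CC#N`. C3-C7 and N6-N9 have to form, and those are the two new bonds. C3-N5 and C7-N9 are drawn double on the left, and each drops to a single bond on the right. N5, C3, C7, N9 and N6 make up a new five-membered ring in the drawn product, and the cyanomethyl group stands on N9.

The step drawn here, read from left to right, is a 1,3-dipolar cycloaddition of an azomethine imine to an imine. This way round is one of two ways in which these two partners could add; calculation alone does not settle which way such partners take in an experiment.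

We take the endo transition state, with the cyanomethyl group on N9 pointing to the side of N5, the dipole's middle atom. The saddle point and the minima on both sides are optimised at B3LYP-D3(BJ)/def2-SVP, and every other level we write up is a single point on those geometries. How high is the barrier at the geometry's own level, and how far does the number differ at the others? And what reaction energy stands beside each barrier?

For the board, the level is B3LYP-D3(BJ)/def2-SVP in the gas phase, the energies are given in electronic energy and a barrier is counted from the separated molecules, unless something else is named. Here the calculation gives a barrier that comes to 13.6 kcal/mol in electronic energy above the separated molecules at B3LYP-D3(BJ)/def2-SVP in the gas phase. The step as a whole comes out with a -20.3 kcal/mol reaction energy in electronic energy between the separate, relaxed molecules of the two sides at B3LYP-D3(BJ)/def2-SVP in the gas phase.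

Let us stay with this functional and take another basis set. Now we write down a barrier that comes to 12.7 kcal/mol in electronic energy above the separated molecules at B3LYP-D3(BJ)/6-31G(d)//B3LYP-D3(BJ)/def2-SVP in the gas phase. Beside it goes a -18.8 kcal/mol reaction energy in electronic energy between the separate, relaxed molecules of the two sides at B3LYP-D3(BJ)/6-31G(d)//B3LYP-D3(BJ)/def2-SVP in the gas phase. Set against B3LYP-D3(BJ)/def2-SVP, B3LYP-D3(BJ)/6-31G(d)//B3LYP-D3(BJ)/def2-SVP moves the barrier, counted from the separated molecules, by 0.9 kcal/mol: the two values count as about the same; both barriers are in electronic energy in the gas phase.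

Back on the original basis set, we strike out the dispersion term. That entry holds a barrier that comes to 21.8 kcal/mol in electronic energy above the separated molecules at B3LYP/def2-SVP//B3LYP-D3(BJ)/def2-SVP in the gas phase. Next to it we note a -12.2 kcal/mol reaction energy in electronic energy between the separate, relaxed molecules of the two sides at B3LYP/def2-SVP//B3LYP-D3(BJ)/def2-SVP in the gas phase. At B3LYP-D3(BJ)/def2-SVP, in electronic energy, the D3(BJ) dispersion term lowers the barrier, counted from the separated molecules, by 8.2 kcal/mol.

Keeping that basis set, we turn to another functional, and the board gets a barrier that comes to 15.4 kcal/mol in electronic energy above the separated molecules at ωB97X-D/def2-SVP//B3LYP-D3(BJ)/def2-SVP in the gas phase. Its partner entry is a -29.0 kcal/mol reaction energy in electronic energy between the separate, relaxed molecules of the two sides at ωB97X-D/def2-SVP//B3LYP-D3(BJ)/def2-SVP in the gas phase. Set against B3LYP-D3(BJ)/def2-SVP, ωB97X-D/def2-SVP//B3LYP-D3(BJ)/def2-SVP raises the barrier, counted from the separated molecules, by 1.8 kcal/mol; both barriers are in electronic energy in the gas phase.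

Two levels remain, each with its own functional and a triple-zeta basis set. The one we take up now has a barrier that comes to 15.7 kcal/mol in electronic energy above the separated molecules at PBE0-D3(BJ)/def2-TZVP//B3LYP-D3(BJ)/def2-SVP in the gas phase. With it comes a -22.4 kcal/mol reaction energy in electronic energy between the separate, relaxed molecules of the two sides at PBE0-D3(BJ)/def2-TZVP//B3LYP-D3(BJ)/def2-SVP in the gas phase. Set against B3LYP-D3(BJ)/def2-SVP, PBE0-D3(BJ)/def2-TZVP//B3LYP-D3(BJ)/def2-SVP raises the barrier, counted from the separated molecules, by 2.1 kcal/mol; both barriers are in electronic energy in the gas phase.

On the last line of the board we enter a barrier that comes to 22.0 kcal/mol in electronic energy above the separated molecules at M06-2X/def2-TZVP//B3LYP-D3(BJ)/def2-SVP in the gas phase. Alongside stands a -19.8 kcal/mol reaction energy in electronic energy between the separate, relaxed molecules of the two sides at M06-2X/def2-TZVP//B3LYP-D3(BJ)/def2-SVP in the gas phase. Set against B3LYP-D3(BJ)/def2-SVP, M06-2X/def2-TZVP//B3LYP-D3(BJ)/def2-SVP raises the barrier, counted from the separated molecules, by 8.4 kcal/mol; both barriers are in electronic energy in the gas phase.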